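Which bonds have to be made and broken in `O[CH3:7].C[CH:4](C)[CH:1]=O>>C[CH2:4]C.O=[CH:1][CH2:7]O`, and what barrier does this step have? In this step a carbon-carbon bond forms, a carbon-hydrogen bond forms, a carbon-carbon bond breaks and a carbon-hydrogen bond breaks; the steps of its class, steps that start from two molecules, taken from a public data set and computed anew, all share this pattern of bonds between the same elements. Of a structure only the changing bonds, and which of them have an atom in common, decide on membership; 10 non-hydrogen atoms is the largest member's size. C4-H7 and C1-C7 have to be made, and C7-H7 and C4-C1 have to be broken. One molecule is methanol, `O[CH3:7]`: its single carbon, C7, bears the hydroxyl group and three hydrogens, and H7 is one of these. The other molecule is isobutyraldehyde, `C[CH:4](C)[CH:1]=O`. Its aldehyde carbon, C1, bears the carbonyl oxygen and one hydrogen. C4 is the branching carbon, which bears two methyl groups and one hydrogen and is joined to C1. H7 leaves C7 for C4, and C7 takes the place that C4 held on C1. At the saddle point the reacting atoms C4, H7, C7 and C1 form a ring of four atoms. Propane, `C[CH2:4]C`, holds the new bond C4-H7: C4 bears two methyl groups and two hydrogens. Glycolaldehyde, `O=[CH:1][CH2:7]O`, holds the new bond C1-C7: C1 bears the carbonyl oxygen, one hydrogen and C7, and C7 bears the hydroxyl group and two hydrogens. One level throughout, B3LYP-D3(BJ)/def2-SVP, gas phase, geometries and harmonic frequencies included; in this class two molecules meet at the saddle point; each barrier is taken from the separated molecules. The energy that vibrations keep at absolute zero, the zero-point energy, differs between starting point and saddle point: that difference is added to the electronic barrier. A correction of -0.9 kcal/mol leads from this step's barrier of 78.3 kcal/mol in electronic energy to 77.4 kcal/mol with zero-point energy. 85 steps counted for the class: a median correction of -1.5 kcal/mol, four in five between -2.5 kcal/mol and -0.6 kcal/mol; this step's correction lies inside that range. For a further step of the class: its electronic barrier less 1.5 kcal/mol, margin 1.0 kcal/mol: enough in at least four of five counted steps. 78.3 kcal/mol less 1.5 kcal/mol leaves 76.8 kcal/mol; computed: 77.4 kcal/mol; the gap, 0.6 kcal/mol, lies inside the margin.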